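Look at the reaction as drawn, `C=C[N:2]=[N+:1]=[N-:7].CC(C)[C:5]1=[CH:3]CCC1>>C=C[N:2]1[N:1]=[N:7][C@:5]2(C(C)C)CCC[C@H:3]12`, and find the bonds to be made: N2-C3 and N7-C5 form, and none breaks outright. What gives way instead? N2-N1 drops to a single bond, and C3-C5 drops to a single bond.

Now read the partners. In the azide, N1 stands between N2 and N7; it carries the positive formal charge and N7 the negative one, while N2 carries a vinyl group. In the alkene, C5 carries an isopropyl group, C3 carries one hydrogen, and both atoms belong to a five-membered carbon ring. On the right, N2, N1, N7, C5 and C3 make up a new five-membered ring, which shares C3-C5 with the carbon ring.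

As drawn, from left to right, this step is a 1,3-dipolar cycloaddition of an azide to an alkene.

At the saddle point the reacting atoms form a ring of five atoms. Where was that structure found? The saddle point and the minima on both sides were optimised at B3LYP-D3(BJ)/def2-SVP in gas phase, and every other level you will meet today is a single point on those geometries.

So two questions are open. How high is the barrier at each level? And how far does the number differ from one level to the next? You need one convention before we start: unless something else is named, an energy here is an electronic energy at B3LYP-D3(BJ)/def2-SVP in the gas phase and a barrier is counted from the separated molecules.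

Take the shifts first, one level at a time. From B3LYP-D3(BJ)/def2-SVP to ωB97X-D/def2-SVP//B3LYP-D3(BJ)/def2-SVP the barrier, counted from the separated molecules, rises by 4.7 kcal/mol; both barriers are in electronic energy in the gas phase. Next comes a step in basis set: from B3LYP-D3(BJ)/def2-SVP to ωB97X-D/def2-TZVP//B3LYP-D3(BJ)/def2-SVP the barrier, counted from the separated molecules, rises by 9.1 kcal/mol; both barriers are in electronic energy in the gas phase. Then you change the functional on that same basis set: from B3LYP-D3(BJ)/def2-SVP to M06-2X/def2-TZVP//B3LYP-D3(BJ)/def2-SVP the barrier, counted from the separated molecules, rises by 9.9 kcal/mol; both barriers are in electronic energy in the gas phase.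

And the barriers themselves? Our starting point is a 12.4 kcal/mol barrier at B3LYP-D3(BJ)/def2-SVP in the gas phase, in electronic energy, above the separated molecules. Taking the levels in the same order, you next have a 17.1 kcal/mol barrier at ωB97X-D/def2-SVP//B3LYP-D3(BJ)/def2-SVP in the gas phase, in electronic energy, above the separated molecules. Then comes a 21.5 kcal/mol barrier at ωB97X-D/def2-TZVP//B3LYP-D3(BJ)/def2-SVP in the gas phase, in electronic energy, above the separated molecules. The third single point gives a 22.3 kcal/mol barrier at M06-2X/def2-TZVP//B3LYP-D3(BJ)/def2-SVP in the gas phase, in electronic energy, above the separated molecules.

Now look at the two ends of the path. What energy separates them? For the geometry's own level, you can write down a reaction energy of -36.0 kcal/mol at B3LYP-D3(BJ)/def2-SVP in the gas phase, in electronic energy, between the separate, relaxed molecules of the two sides. The first single point gives a reaction energy of -42.8 kcal/mol at ωB97X-D/def2-SVP//B3LYP-D3(BJ)/def2-SVP in the gas phase, in electronic energy, between the separate, relaxed molecules of the two sides. The second gives a reaction energy of -35.9 kcal/mol at ωB97X-D/def2-TZVP//B3LYP-D3(BJ)/def2-SVP in the gas phase, in electronic energy, between the separate, relaxed molecules of the two sides. The third gives a reaction energy of -35.3 kcal/mol at M06-2X/def2-TZVP//B3LYP-D3(BJ)/def2-SVP in the gas phase, in electronic energy, between the separate, relaxed molecules of the two sides.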